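The bonds to make and to break can be read from the step as drawn, `C/[N:6]=[C:9](/C)[CH:2](N)[N:1](C)C>>C[N:6]1[C:9](C)([N:1](C)C)[CH:2]1N`: N1-C9 and C2-N6 form, and C2-N1 breaks. What is called its class here: steps of two public data sets, computed anew, whose bonds form, break and change in order between the same elements and in the same pattern as this one's.

The starting molecule is an open chain with an imine at one end. N6 carries a methyl group and is double-bonded to C9. C9 carries a methyl group of its own and is joined by a single bond to C2. C2 is a carbon with one hydrogen and two nitrogens on it: an amino group, with its two hydrogens, and N1, the nitrogen of a dimethylamino group. The two methyl groups on N1 stand there on both sides of the arrow, and the carbon-carbon bond between C2 and C9 is drawn on both sides as well.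

Read from left to right, the dimethylamino group leaves C2 and lands on the neighbouring carbon, C9. C9-N6 drops to a single bond, and N6 reaches across to C2, the carbon that has just given up N1. No hydrogen changes its place, and no atom enters or leaves, so reactant and product are isomers.

The product is an aziridine, a three-membered ring of N6, C9 and C2. C9 now bears a methyl group and the dimethylamino group, C2 bears its hydrogen and the amino group, and the ring nitrogen N6 bears a methyl group.

Both barriers are electronic energies in the gas phase, counted from the minimum at the reactant end of the path, on geometries from B3LYP-D3(BJ)/def2-SVP. From M06-2X/def2-TZVP to ωB97M-V/def2-TZVP this step's barrier goes from 68.2 kcal/mol to 66.9 kcal/mol: by -1.3 kcal/mol. In its class, 101 steps computed alike, the same change comes to -0.8 kcal/mol in the median and to between -1.9 kcal/mol and +0.4 kcal/mol in eight of ten: this step lies inside that span. The barrier at M06-2X/def2-TZVP with the class's median added came within 1.2 kcal/mol of the barrier at ωB97M-V/def2-TZVP in eight of ten or more of these steps: allow for as much on a next step of the class. On this step itself 68.2 kcal/mol with the median added gives 67.4 kcal/mol, 0.5 kcal/mol from the 66.9 kcal/mol at ωB97M-V/def2-TZVP: within that allowance; with nothing added the two barriers lie 1.3 kcal/mol apart; this step is one of the 101 steps counted.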